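Start with what you can read off the drawing, where a six-membered carbon ring carries two groups on neighbouring ring atoms: `CC(=O)O[C:9]1=[CH:6]CCC[C@@H:8]1[N:7]=[N+:4]=[N-:5]>>CC(=O)O[C:9]1=[CH:8]CCC[C@H:6]1[N:5]=[N+:4]=[N-:7]`. As drawn, from left to right, this step is a [3,3]-sigmatropic shift of an allylic azide (Winstein rearrangement). The two sides of this step are mirror images of one molecule, which a drawing without stereo marks does not show: the step is degenerate. What sits at the reacting atoms? C8 is a ring carbon with one hydrogen, and it bears the azide group through N7. Its neighbour C9 bears the oxygen of an acetate ester and carries the ring double bond to C6, which has one hydrogen. Along the azide chain, N7 is joined to the positively charged central atom N4, and N4 is joined to the negatively charged end atom N5. Which bonds change? N5-C6 forms, between that end atom and the ring carbon. N7-C8 breaks. C8-C9 rises to a double bond, and C9-C6 drops to a single bond. What is new in the product? C6 bears the azide group through N5, and N7 is now the negatively charged end of the chain. In this class one molecule passes through the saddle point; its barriers here are measured from the reactant at its lowest located minimum, at B3LYP-D3(BJ)/def2-SVP, gas phase, on that level's own geometries and harmonic frequencies. The zero-point energy is the vibrational energy left at absolute zero; the saddle point's share less the starting point's is added to the electronic barrier. In electronic energy the barrier is 26.4 kcal/mol, with zero-point energy 25.0 kcal/mol: this step's correction comes to -1.4 kcal/mol. 141 of this class's steps give a median correction of -1.3 kcal/mol; their middle four fifths span -1.6 kcal/mol to -1.1 kcal/mol; the step told here lies inside that range. The rule to carry over: electronic barrier less 1.3 kcal/mol gives the barrier with zero-point energy, within 0.3 kcal/mol for at least four in five counted steps. Tried on this step: 26.4 kcal/mol with 1.3 kcal/mol taken off comes to 25.1 kcal/mol; the calculation gives 25.0 kcal/mol: 0.1 kcal/mol off, inside the margin.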